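`O=[C:3]=[C:9](Cl)Cl.CN(C)C(=O)C(C)(C)[C:5]#[CH:2]`

Two chlorines sit on C9 of `O=[C:3]=[C:9](Cl)Cl`, and C9 is double-bonded to C3, the carbon that carries the oxygen. In `CN(C)C(=O)C(C)(C)[C:5]#[CH:2]`, C2 is the alkyne end with its one hydrogen, while C5, the inner alkyne carbon, is attached to a carbon that bears two methyl groups and the dimethylamide group. The right-hand side is `CN(C)C(=O)C(C)(C)[C:5]1=[CH:2][C:9](Cl)(Cl)[C:3]1=O`, a ring of four carbons, C5, C2, C9 and C3, with the chlorines still on C9, the oxygen still on C3 and the hydrogen still on C2. As drawn, from left to right, this step is a [2+2] cycloaddition of a ketene with an alkyne to a cyclobutenone.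

The drawing asks for two new bonds, C9-C2 and C3-C5. C9-C3 drops to a single bond. C5-C2 is a triple bond on the left and a double bond on the right.

A chemist planning this step wants to know how high the pass is. How high is it, and how much does the figure depend on the level of theory chosen? The saddle point and the minima on both sides were optimised at B3LYP-D3(BJ)/def2-SVP, and every other level here is a single point on those geometries. Here the level is B3LYP-D3(BJ)/def2-SVP in the gas phase, energies are told in electronic energy and a barrier is measured from the separated molecules, save where something else is named.

Start with the shifts. With the basis set kept, from B3LYP-D3(BJ)/def2-SVP to B3LYP/def2-SVP//B3LYP-D3(BJ)/def2-SVP the barrier, counted from the separated molecules, rises by 9.3 kcal/mol; both barriers are in electronic energy in the gas phase. With the basis set changed and the rest of the name kept, from B3LYP-D3(BJ)/def2-SVP to B3LYP-D3(BJ)/def2-TZVP//B3LYP-D3(BJ)/def2-SVP the barrier, counted from the separated molecules, rises by 4.9 kcal/mol; both barriers are in electronic energy in the gas phase. The third level brings in another functional on that same basis set, and from B3LYP-D3(BJ)/def2-SVP to PBE0-D3(BJ)/def2-TZVP//B3LYP-D3(BJ)/def2-SVP the barrier, counted from the separated molecules, moves by 0.9 kcal/mol: the two values count as about the same; both barriers are in electronic energy in the gas phase. The fourth level stays on that basis set too, and from B3LYP-D3(BJ)/def2-SVP to ωB97X-D/def2-TZVP//B3LYP-D3(BJ)/def2-SVP the barrier, counted from the separated molecules, rises by 8.6 kcal/mol; both barriers are in electronic energy in the gas phase.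

Now the barriers themselves, in the same order. At the level of the geometries, the calculation finds a barrier that comes to 8.9 kcal/mol in electronic energy above the separated molecules at B3LYP-D3(BJ)/def2-SVP in the gas phase. The first single point gives a barrier that comes to 18.2 kcal/mol in electronic energy above the separated molecules at B3LYP/def2-SVP//B3LYP-D3(BJ)/def2-SVP in the gas phase. The second gives a barrier that comes to 13.8 kcal/mol in electronic energy above the separated molecules at B3LYP-D3(BJ)/def2-TZVP//B3LYP-D3(BJ)/def2-SVP in the gas phase. The third gives a barrier that comes to 9.8 kcal/mol in electronic energy above the separated molecules at PBE0-D3(BJ)/def2-TZVP//B3LYP-D3(BJ)/def2-SVP in the gas phase. The fourth gives a barrier that comes to 17.5 kcal/mol in electronic energy above the separated molecules at ωB97X-D/def2-TZVP//B3LYP-D3(BJ)/def2-SVP in the gas phase.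

What separates the two ends of the step, the starting molecules and the ring? The level of the geometries has a reaction energy that comes to -59.5 kcal/mol in electronic energy between the separate, relaxed molecules of the two sides at B3LYP-D3(BJ)/def2-SVP in the gas phase. The first single point has a reaction energy that comes to -51.2 kcal/mol in electronic energy between the separate, relaxed molecules of the two sides at B3LYP/def2-SVP//B3LYP-D3(BJ)/def2-SVP in the gas phase. The second has a reaction energy that comes to -51.6 kcal/mol in electronic energy between the separate, relaxed molecules of the two sides at B3LYP-D3(BJ)/def2-TZVP//B3LYP-D3(BJ)/def2-SVP in the gas phase. The third has a reaction energy that comes to -61.1 kcal/mol in electronic energy between the separate, relaxed molecules of the two sides at PBE0-D3(BJ)/def2-TZVP//B3LYP-D3(BJ)/def2-SVP in the gas phase. The fourth has a reaction energy that comes to -56.6 kcal/mol in electronic energy between the separate, relaxed molecules of the two sides at ωB97X-D/def2-TZVP//B3LYP-D3(BJ)/def2-SVP in the gas phase.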